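`C/[CH:9]=[CH:4]/[CH-:3][N+:6]#[C:8]C1CCCC1`

A: The one bond that has to be made is C8-C9, in `C/[CH:9]=[CH:4]/[CH-:3][N+:6]#[C:8]C1CCCC1>>C[C@@H:9]1[CH:4]=[CH:3][N:6]=[C:8]1C1CCCC1`. No bond breaks as drawn. C4-C9 drops to a single bond and C3-C4 rises to a double bond. C8-N6 goes from triple to double as drawn.

B: Read the reactant for me, atom by atom.

A: C3 carries the formal negative charge and N6 the formal positive charge, so the two charges sit on neighbouring atoms. N6 is triple-bonded to C8, and C8 bears the cyclopentyl group. C3 is joined to C4, C4 is double-bonded to C9, and C9 bears the methyl group and a hydrogen.

B: And the product as drawn?

A: It carries no formal charges. The new ring has five members. C9 is a ring carbon and a stereocentre, and C3-C4 and C8-N6 are the double bonds of the ring.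

B: What is the name of this step?

A: As drawn, from left to right, this step is a 1,5-electrocyclisation of a C-vinyl nitrile ylide. We follow it along the path with one convention: unless something else is named, an energy here is an electronic energy at B3LYP-D3(BJ)/def2-SVP in the gas phase and a barrier is counted from the minimum at the reactant end of the path, and bond orders are Wiberg bond orders in the IAO basis.

B: Which atoms do we watch?

A: C8 and C9, the two atoms of the new bond.

B: What separates C8 from C9 near the start of the stretch?

A: 2% of the way along the stretch of the path in which the bonds change, the electronic energy at B3LYP-D3(BJ)/def2-SVP in the gas phase lies 9.6 kcal/mol above the minimum at the reactant end of the path; C8-C9 measures 2.78 Å (bond order 0.14).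

B: The transition state is the next place to look at. Where does it lie?

A: The transition state comes at 34% of the stretch of the path in which the bonds change.

B: How high is it?

A: The calculation finds a barrier of 13.1 kcal/mol in electronic energy above the minimum at the reactant end of the path at B3LYP-D3(BJ)/def2-SVP in the gas phase. Right beside it stands a barrier of 9.7 kcal/mol in electronic energy above the minimum at the reactant end of the path at ωB97M-V/def2-TZVP//B3LYP-D3(BJ)/def2-SVP in the gas phase.

B: Is that transition state early or late?

A: Early or late is judged here by the bond order: the forming bond has come 25% of its way at the transition state (early under 40%, late over 60%), which makes it early; the place on the way, in per cent of the stretch, is a second measure.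

B: And where on the stretch is C8-C9 at the midpoint of its change?

A: C8-C9 reaches half of its change at 52% of the stretch of the path in which the bonds change. The path has a single stage.

B: Past the saddle point, what do C8 and C9 show?

A: 75% of the way along the stretch of the path in which the bonds change, the electronic energy at B3LYP-D3(BJ)/def2-SVP in the gas phase lies 1.8 kcal/mol below the minimum at the reactant end of the path; C8-C9 measures 1.91 Å (bond order 0.78). At 75% of that stretch the path is not yet at its end: the energy there lies 33.9 kcal/mol above the minimum at the product end of the path. The step has a reaction energy that comes to -35.7 kcal/mol in electronic energy between the minima at the two ends of the path at B3LYP-D3(BJ)/def2-SVP in the gas phase. This step's reaction energy is better taken from ωB97M-V/def2-TZVP, which on the same geometries gives -45.7 kcal/mol.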